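`[RhH2+:4]<-1<-2(<-[CH2:8]=[CH:1]1C[O:7]C[C@@H]1[C@H](CCN(C)C1)c1ccc(Cl)cc1)(<-[P:2](C(C)C)(C(C)C)CC[P:5]2(C(C)C)C(C)C)<-[OH:3]C`

A: On both sides of the step the piperidine ring keeps the methyl group on its nitrogen and its chlorophenyl group, which sits on the ring carbon beside the one carrying the ether chain. O7 stays between the same methylene groups, one attached to C1 and the other to the piperidine ring.

B: The unnumbered hydride stays on the metal as well. Here is the whole step: `[RhH2+:4]<-1<-2(<-[CH2:8]=[CH:1]1C[O:7]C[C@@H]1[C@H](CCN(C)C1)c1ccc(Cl)cc1)(<-[P:2](C(C)C)(C(C)C)CC[P:5]2(C(C)C)C(C)C)<-[OH:3]C>>[RhH+:4]<-1([C@@H:1]([CH3:8])C[O:7]C[C@@H]2[C@H](CCN(C2)C)c2ccc(cc2)Cl)(<-[OH:3]C)<-[P:2](CC[P:5]1(C(C)C)C(C)C)(C(C)C)C(C)C`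

A: The source of energies and coordinates is OrbMol v2 (a neural network potential).

B: What sits on the metal?

A: In the starting complex Rh4 holds bis(diisopropylphosphino)ethane and methanol. The alkene carbons C1 and C8 share one side-on hold, and H4 sits on Rh4 beside them.

B: And what does the step do?

A: What happens here is a hydride shift from a cationic rhodium dihydride to the end carbon of a bound alkene.

B: Which bonds change?

A: C8-H4 forms while Rh4-H4 and Rh4-C8 turn into an agostic contact. In the product C8 is a methyl group, and C1 is an alkyl carbon on Rh4 and a new stereocentre.

B: What charge does the whole carry, and does a partner ion stand beside it?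

A: The complex is a cation with one charge, computed without a counterion.

B: How many arrangements around the metal were tried?

A: One arrangement of the ligands was computed.

B: Must the alkene turn before H4 reaches C8?

A: The alkene starts lined up with the bond from Rh4 to H4, so no turn is in the barrier.

B: Does H3 of the methanol stay in reach of O7?

A: H3···O7 keeps the value 1.7 Å from start to end.

B: Now the shape. What does H4 do between the outset and the finish?

A: Rh4-H4 runs from 1.57 Å through 1.61 Å at the top to 1.82 Å. The angle Rh4-H4-C8 is 70° at the outset, about 90° at the top and 97° at the finish. At the finish C8-H4 is 1.20 Å. No length is given for C8-H4 at the saddle point, where the method is less sure.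

B: And the carbons on the metal?

A: Rh4-C8 goes from 2.28 Å at the outset to 2.23 Å at the top and to 2.30 Å at the finish. Rh4-C1 goes from 2.18 Å at the top to 2.09 Å at the finish. C1-C8 comes to 1.42 Å at the top, against 1.37 Å at the outset and 1.50 Å at the finish.

B: What do the phosphorus atoms do?

A: Rh4-P2 moves from 2.41 Å through 2.36 Å at the top to 2.26 Å, while Rh4-P5 runs from 2.26 Å at the outset to 2.31 Å at the top and to 2.36 Å at the finish.

B: What does the product drawing omit?

A: The drawing leaves it out, but at the end H4 and C8 are still held by Rh4, an agostic contact.

B: Which level stands behind the energies?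

A: OrbMol v2 imitates ωB97M-V/def2-TZVPD; a small network taught at this level on similar steps corrected the electronic energies.

B: Is anything missing from them?

A: Electronic energies hold no zero-point energy, while a hydrogen moves in this step.

B: And the reference?

A: Energies are gas-phase electronic energy, counted from the starting minimum. The step climbs over an activation barrier of 3.3 kcal/mol. The barrier belongs to a single starting conformer. The step ends 1.7 kcal/mol below its start.

B: Where does this stand in the whole sequence?

A: This is a single step of the cycle, from a complex taken as already formed.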